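In `CC(C)(c1ccco1)[C:4]#[CH:5].C[BH:2]C>>CC(C)(c1ccco1)[C:4](=[CH2:5])[B:2](C)C`, C5 at the open end of the triple bond carries one hydrogen, while C4 at the other end carries a carbon bearing two methyl groups and a furan ring; B2 carries two methyl groups and H2. The step drawn here, read from left to right, is a hydroboration of an alkyne by a free monomeric borane, boron and hydrogen adding to one side over four centres. The left side holds two separate molecules. One is the alkyne, with its furan ring attached through the ring carbon next to oxygen. This ring has five atoms, one of them oxygen. The other molecule is dimethylborane, in which boron has three neighbours: two methyl carbons and one hydrogen. The right side holds one molecule, an alkenylborane. Two bonds are new in it, C4-B2 and C5-H2, and one is gone, B2-H2: H2 passes from B2 to C5. The bond between C4 and C5, drawn triple in the alkyne, is drawn double in the product. C5 is now a methylene end with two hydrogens. The boron stands on C4, the alkene carbon that also bears the substituent with the furan ring. B2 has three carbon neighbours in the product: the two methyl carbons and C4. By reaction energy is meant the difference between the separate, relaxed molecules of the two sides; electronic energies in the gas phase are used throughout; the geometries come from B3LYP-D3(BJ)/def2-SVP and stay the same at both levels. The reaction energy of this step is -51.7 kcal/mol at B3LYP-D3(BJ)/def2-SVP, -46.6 kcal/mol at B3LYP-D3(BJ)/def2-TZVP; that is a shift of +5.1 kcal/mol. For this class (104 counted steps), the same change of level shifts the reaction energy by +4.4 kcal/mol in the median, by +4.0 kcal/mol to +5.3 kcal/mol in eight of ten; this step, one of those counted, lies inside that span. With a further step of this class in hand, the reaction energy at B3LYP-D3(BJ)/def2-TZVP is estimated as the one at B3LYP-D3(BJ)/def2-SVP plus 4.4 kcal/mol, usually to within 0.9 kcal/mol, as far as that span reaches from the median; what the margin covers is the shift's spread among the counted steps, not the error of either level. Applied to this step, the rule turns -51.7 kcal/mol into -47.3 kcal/mol (plus 4.4 kcal/mol); the value computed at B3LYP-D3(BJ)/def2-TZVP is -46.6 kcal/mol; the two values lie 0.7 kcal/mol apart, inside the margin.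

How often such an estimate holds was counted on some computed cases of the class; for further cases it may hold less often.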